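`FC(F)(F)[C:6]([CH:8]=[CH2:1])=[CH2:5].c1csc([CH:7]=[O:9])c1`

Two bonds have to form, C5-C7 and C1-O9, and the reaction as drawn shows the atoms that carry them: `FC(F)(F)[C:6]([CH:8]=[CH2:1])=[CH2:5].c1csc([CH:7]=[O:9])c1>>FC(F)(F)[C:6]1=[CH:8][CH2:1][O:9][C@@H:7](c2cccs2)[CH2:5]1`. As drawn, from left to right, this step is a hetero-Diels-Alder reaction of a diene with a heterodienophile. None of the drawn bonds breaks outright. The diene is a chain of four carbons in the order C5, C6, C8, C1, drawn with double bonds at C5-C6 and C8-C1 and a single bond at C6-C8. C5 and C1 are its methylene ends, C6 bears the trifluoromethyl group, and C8 bears one hydrogen. The heterodienophile is an aldehyde on a thiophene ring: C7 bears one hydrogen and is attached to the ring carbon next to sulfur, and O9 is doubly bonded to C7. C5, the methylene end beside the carbon with the trifluoromethyl group, is the end that meets the aldehyde carbon C7; C1, the methylene end beside C8, meets the aldehyde oxygen O9. C5-C6 drops to a single bond, C8-C1 drops to a single bond, C7-O9 drops to a single bond, and C6-C8 rises to a double bond. The product has one new six-membered ring, with O9 as its ether oxygen between C1 and C7. C7 now bears hydrogen, the thiophene ring, O9 and C5, and is drawn as a stereocentre of one configuration. Measured from the separated molecules, the two barriers share one level, B3LYP-D3(BJ)/def2-SVP, which also gave geometries and harmonic frequencies; each gas counts as ideal, 1 atm, 298.15 K; in this class two molecules meet at the saddle point. Zero-point energy, thermal enthalpy and entropy all change on the way up; the first two changes, and minus the temperature times the third, make the electronic barrier a free energy of activation. This step's barrier: 19.8 kcal/mol in electronic energy, 34.3 kcal/mol in free energy; the correction is +14.5 kcal/mol. The entropy term alone comes to +13.6 kcal/mol: at the saddle point two molecules move as one unit, and free motion has turned into vibration. 630 of this class's steps give a median correction of +15.1 kcal/mol; their middle four fifths span +14.2 kcal/mol to +15.9 kcal/mol; the step told here lies inside that range. For a further step of the class: its electronic barrier plus 15.1 kcal/mol, margin 0.9 kcal/mol: enough in at least four of five counted steps. Here: 34.9 kcal/mol by the sum, 34.3 kcal/mol by the calculation: 0.6 kcal/mol apart, inside the margin.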